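Two bonds are at stake in `COCc1ccc[c:5]([O:2][C:3](SC)=[S:8])c1>>COCc1ccc[c:5]([S:8][C:3](SC)=[O:2])c1`: C5-S8 forms and C5-O2 breaks. The ring carbon C5 is bound to O2 on the left of the arrow and to S8 on the right. Is that all that has to change? The drawing says otherwise. C3 keeps its third neighbour, the sulfur that bears a methyl group, on both sides, while O2 and S8 trade roles around it. O2-C3 rises to a double bond. C3-S8 drops to a single bond. The methoxymethyl group on the benzene ring is drawn alike on both sides.

As drawn, from left to right, this step is a 1,3 shift of an aryl group from oxygen to sulfur in O-aryl thiono compounds.

Can the drawing settle anything beyond this? It holds atoms and connections, and energies lie outside it. What does a careful reader need to know before trusting any one barrier? The structures it rests on, to begin with, and the level that supplied the number. The saddle point and the minima on both sides were optimised at B3LYP-D3(BJ)/def2-SVP. Every other level here is a single point on those structures. Here the level is B3LYP-D3(BJ)/def2-SVP in the gas phase, energies are told in electronic energy and a barrier is measured from the reactant at its lowest located minimum, save where something else is named.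

Three questions are open. How far does the barrier differ from level to level? Which way does each difference go? And what is the energy of the step from end to end?

The differences come ahead of the barriers themselves, level by level. Take the first of the single points: from B3LYP-D3(BJ)/def2-SVP to PBE0-D3(BJ)/def2-TZVP//B3LYP-D3(BJ)/def2-SVP the barrier, counted from the reactant at its lowest located minimum, falls by 1.7 kcal/mol; both barriers are in electronic energy in the gas phase. Does one more level tell the same thing? The second single point is the next check: from B3LYP-D3(BJ)/def2-SVP to ωB97M-V/def2-TZVP//B3LYP-D3(BJ)/def2-SVP the barrier, counted from the reactant at its lowest located minimum, moves by 1.0 kcal/mol: the two values count as about the same; both barriers are in electronic energy in the gas phase. One level remains to be asked: from B3LYP-D3(BJ)/def2-SVP to ωB97X-D/def2-TZVP//B3LYP-D3(BJ)/def2-SVP the barrier, counted from the reactant at its lowest located minimum, rises by 1.5 kcal/mol; both barriers are in electronic energy in the gas phase.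

A shift carries a difference and leaves the height open. What, then, is the barrier at each level, in the order just taken, with the level of the optimisation at the head? Keeping the structures of the saddle point and of the minima on both sides as B3LYP-D3(BJ)/def2-SVP gave them, the barrier in electronic energy above the reactant at its lowest located minimum in the gas phase is 41.1 kcal/mol at B3LYP-D3(BJ)/def2-SVP, 39.4 kcal/mol at PBE0-D3(BJ)/def2-TZVP, 42.1 kcal/mol at ωB97M-V/def2-TZVP and 42.6 kcal/mol at ωB97X-D/def2-TZVP.

The last question concerns the two ends of the path, a matter apart from the saddle point. Where does the product lie relative to the reactant? At the level of the optimisation, the calculation arrives at a reaction energy that comes to -12.2 kcal/mol in electronic energy between the reactant and the product, each at its lowest located minimum at B3LYP-D3(BJ)/def2-SVP in the gas phase. The first single point brings a reaction energy that comes to -14.9 kcal/mol in electronic energy between the reactant and the product, each at its lowest located minimum at PBE0-D3(BJ)/def2-TZVP//B3LYP-D3(BJ)/def2-SVP in the gas phase. The second brings a reaction energy that comes to -13.8 kcal/mol in electronic energy between the reactant and the product, each at its lowest located minimum at ωB97M-V/def2-TZVP//B3LYP-D3(BJ)/def2-SVP in the gas phase. The third brings a reaction energy that comes to -14.6 kcal/mol in electronic energy between the reactant and the product, each at its lowest located minimum at ωB97X-D/def2-TZVP//B3LYP-D3(BJ)/def2-SVP in the gas phase.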